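`O=C(OC)/[CH:7]=[CH:2]/[c:4]1[c:6](-[c:11]2[n:3]c3c(n[c:1]2[Cl:8])cccc3)[c:5]2c(ccc[cH:9]2)[nH:12]1`

The molecule consists of an indole ring system and a quinoxaline ring system, joined by a single bond between C6 of the indole and C11 of the quinoxaline. Its structure is `O=C(OC)/[CH:7]=[CH:2]/[c:4]1[c:6](-[c:11]2[n:3]c3c(n[c:1]2[Cl:8])cccc3)[c:5]2c(ccc[cH:9]2)[nH:12]1`. OrbMol v2 (a neural network potential) gave both geometries and energies. In the indole, N12 carries a hydrogen and is bonded to C4, and C6 sits between C4 and the ring-fusion carbon C5. The side chain on C4 begins at C2, which carries H2, and its double bond C2-C7 leads to a methyl ester on C7. H9 sits on the benzene carbon bonded to C5. In the quinoxaline, both ring nitrogens belong to the ring that holds C11, and a benzene ring is fused to that ring on the side away from the bond C6-C11.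

The bond C6-C11 is the axis of the motion. What happens here is a turn about the bond linking two aromatic rings, through the flat form. Around C6-C11, C1 bears a chlorine, N3 is bare, C4 bears an alkene or imine carbon and C5 belongs to a fused ring.

The drawing leaves several questions open. Which edge of the indole meets which edge of the quinoxaline? How far do the rings turn on the way to the top? Which hydrogens come to meet which neighbours? Does the angle at C6 open? Does the side chain stay still? What does the passage cost in energy, and do the start and the finish differ?

At the top C4 faces N3 and C5 faces C1. At the top the twist of one ring against the other comes to 3°; it is about 55° at the outset and about 55° at the finish, and at the top the dihedral angle C4-C6-C11-C1 comes to 178°. Where C4 passes N3, H2···N3 closes to 2.42 Å at the top, and where C5 passes C1, H9···Cl8 closes to 2.34 Å at the top. The angle C5-C6-C11 reads 138° at the top, against 128° at the outset and 128° at the finish. A turn about C2-C4 comes with the motion.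

The potential aims to copy ωB97M-V/def2-TZVPD. No bond forms or breaks along the path, and the start and the finish carry the same drawing. Barriers start from the starting minimum, in gas-phase electronic energy, save where noted. The path crosses a saddle point 11.1 kcal/mol above the start in electronic energy, and the passage carries 12.3 kcal/mol as the free energy of activation at 298 K (low modes after Grimme). The path was followed from a single initial conformer. The end lies at 0.0 kcal/mol in electronic energy against the start, which counts as level, and in free energy at 298 K, the end minus the start is 0.0 kcal/mol. The passage with C4 facing C1 was not computed.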